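`CC(C)/[N:8]=[CH:1]/[O:7][C:6](C)=O>>CC(C)[N:8]([C:6](C)=O)[CH:1]=[O:7]`

`C[C:6](=O)[O:7]/[CH:1]=[N:8]/C(F)(F)F>>C[C:6](=O)[N:8](C(F)(F)F)[CH:1]=[O:7]`

The pair shown is made of two reactions of a single class: from left to right as drawn, a Mumm rearrangement each time.

The isopropyl member and the trifluoromethyl member share the same working parts: the acetyl carbon C6, the oxygen O7, the carbon C1 with its one hydrogen, and the nitrogen N8. On the left-hand side of each reaction these atoms form an open chain: C6 is bonded to O7, O7 to C1 by a single bond, and C1 to N8 by a double bond. On the right-hand side N8 has three single bonds: one to the acetyl carbon C6, one to C1, which is a formyl carbon here, and one to the varied group. In both reactions the right-hand side has a new N8-C6 bond, and the O7-C6 bond is gone. C1-O7 rises to a double bond, and C1-N8 drops to a single bond. The one group changed is the substituent on N8: isopropyl in the isopropyl member, trifluoromethyl in the trifluoromethyl member. On both sides it is attached directly to N8, an atom whose bonds change, and C1 is next to N8. On the left-hand side O7 and C1 separate C6 from N8; on the right-hand side C6 and the varied group stand on N8.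

The four reaction energies are electronic energies, computed for the gas phase; both reaction energies are defined alike: the difference between the reactant and the product, each at its lowest located minimum, with the left-hand side subtracted; two reaction energies within 1.0 kcal/mol of each other are too close to call; otherwise the more negative one is named as the lower; reactants and products keep the structures optimised at B3LYP-D3(BJ)/def2-SVP, at whichever level their energy is computed.

The isopropyl member's reaction energy at M06-2X/def2-TZVP amounts to -13.2 kcal/mol, the trifluoromethyl member's to -7.5 kcal/mol, so that the isopropyl member lies 5.7 kcal/mol lower.

At ωB97M-V/def2-TZVP the reaction energy of the isopropyl member is -13.5 kcal/mol and that of the trifluoromethyl member -7.5 kcal/mol, so that the isopropyl member lies 6.0 kcal/mol lower.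

On paper, the trifluoromethyl member's reaction forwards and the isopropyl member's backwards add up to an exchange, whose energy is the trifluoromethyl member's reaction energy less the isopropyl member's.

Between M06-2X/def2-TZVP and ωB97M-V/def2-TZVP the shifts in reaction energy are -0.3 kcal/mol for the isopropyl member, 0.0 kcal/mol for the trifluoromethyl member; with its sign, the difference is +5.7 kcal/mol before and +6.0 kcal/mol after the change, 0.3 kcal/mol apart.

For this class the count runs over 136 pairs, which draw on 109 reactions: by size, reaction energies shift by 0.3 kcal/mol in the median and differences change by 0.2 kcal/mol; eight in ten differences change by no more than 1.0 kcal/mol; 103 pairs can be ranked at M06-2X/def2-TZVP, and at ωB97M-V/def2-TZVP the ranking is unchanged in 102, reversed in none and lost, as too close, in 1; that count includes this pair.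

In the case of one more pair from this class, the difference at ωB97M-V/def2-TZVP can be put equal to the one at M06-2X/def2-TZVP, a rule that is off by 1.0 kcal/mol or less eight times out of ten; the lower member stays the lower in 102 of 103 pairs that can be ranked; the 0.2 kcal/mol of a difference compares with 0.3 kcal/mol for a reaction energy on its own: larger, though not double; the 1.0 kcal/mol reflects how the differences scatter, not how accurate either level is.

Held against that rule, this pair's difference changes by 0.3 kcal/mol, within the rule's 1.0 kcal/mol; the ranking is the same both times: the isopropyl member lies lower at M06-2X/def2-TZVP and at ωB97M-V/def2-TZVP.

How often such an estimate holds was counted on some computed cases of the class; for further cases it may hold less often.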